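`FC(F)/[N:2]=[CH:9]/[O:1][c:4]1ccccc1`

The bond to be made is C4-N2 and the bond to be broken is C4-O1 in the reaction `FC(F)/[N:2]=[CH:9]/[O:1][c:4]1ccccc1>>FC(F)[N:2]([CH:9]=[O:1])[c:4]1ccccc1`. As drawn, from left to right, this step is a Chapman rearrangement. The reactant `FC(F)/[N:2]=[CH:9]/[O:1][c:4]1ccccc1` is a neutral molecule with one six-membered ring. C4 is a carbon of an otherwise unsubstituted phenyl ring and carries O1. O1 is joined by a single bond to C9, a carbon bearing one hydrogen, and C9 is double-bonded to N2. N2 carries a difluoromethyl group, a carbon with two fluorine atoms and one hydrogen. The product `[O:1]=[CH:9][N:2]([c:4]1ccccc1)C(F)F` is an isomer of the reactant and a formamide. Its nitrogen, N2, has three single bonds: to C4 of the phenyl ring, to the difluoromethyl carbon and to C9. C4 passes from O1 to N2, a shift between two atoms that are both bonded to C9. O1-C9 rises to a double bond, and C9-N2 drops to a single bond. The structures are the gas-phase ones throughout, and a solvent model is laid on them in single-point calculations; each barrier stands above the reactant at its lowest located minimum; barriers are told in electronic energy, at B3LYP-D3(BJ)/def2-SVP. This step has a barrier of 47.8 kcal/mol in the gas phase and one of 46.9 kcal/mol in a conductor-like polarizable continuum model of toluene, a shift of -0.9 kcal/mol with the change of medium. In the class as counted, 151 steps, the median of the shifts is -1.1 kcal/mol, and -1.9 kcal/mol to -0.6 kcal/mol is the span of eight in ten; this step belongs to those counted and lies within that span. When a further step of the class is taken up, the estimate of the barrier in the conductor-like model of toluene is the value in the gas phase less 1.1 kcal/mol; the margin on that is 0.8 kcal/mol (so far does the span reach from its median); such a margin leaves the continuum model's own error aside; more than half of the median shift is margin here (0.8 kcal/mol of 1.1 kcal/mol): the direction carries to a further step, the size much less so. On the present step 47.8 kcal/mol less 1.1 kcal/mol comes out at 46.7 kcal/mol, while the conductor-like model of toluene gives 46.9 kcal/mol, a distance of 0.2 kcal/mol, inside the margin; the barrier in the gas phase, left as it is, lies 0.9 kcal/mol from the value computed in the conductor-like model of toluene.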